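Take `CSC1=[CH:5][C@@H:10]2[N:4]=[N:3][C@@:2]1(C)[N:8]=[N:9]2>>CSc1[c:2](C)[n:3][n:4][cH:10][cH:5]1.[N:9]#[N:8]`: which bonds have to be made and broken? You break C2-N8 and N9-C10, and you make no bond between atoms that start apart. As drawn, from left to right, this step is a retro-Diels-Alder loss of dinitrogen from the bicyclic adduct of an azine and an alkyne.

What is the reactant `CSC1=[CH:5][C@H:10]2[N:9]=[N:8][C@:2]1(C)[N:3]=[N:4]2`? It is a bicycle with C2 and C10 as its bridgeheads, and three bridges of two atoms each run between them. C2 carries a methyl group and C10 a hydrogen. One bridge is the doubly bonded pair N3 and N4, and a second is the doubly bonded pair N8 and N9. In the third, C5, which bears a hydrogen, is double-bonded to an unlabelled ring carbon that bears a methylthio group and is bonded to C2.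

What leaves? N8-N9 rises to the triple bond of dinitrogen, `N#N`. What is new in `CSc1[cH:5][cH:10][n:4][n:3][c:2]1C`? It has an aromatic six-membered ring in which N3 and N4 stand side by side, flanked by C2 and C10. C2-N3, C10-N4 and C10-C5 gain double-bond character, and N4-N3 drops from a double bond to a bond of that aromatic ring.

The geometries come from B3LYP-D3(BJ)/def2-SVP; the barriers, electronic energies in the gas phase, count from the reactant at its lowest located minimum. This step's barrier is 1.0 kcal/mol at B3LYP-D3(BJ)/def2-SVP and 0.6 kcal/mol at B3LYP-D3(BJ)/def2-TZVP: it moves by -0.4 kcal/mol. The moves of 54 steps computed alike in its class have the median -0.5 kcal/mol; eight of ten moves range from -0.6 kcal/mol to -0.4 kcal/mol: this step lies at the upper edge of that span. On a next step computed alike the B3LYP-D3(BJ)/def2-SVP barrier and the class's median together estimate the barrier that B3LYP-D3(BJ)/def2-TZVP would give, allowance 0.1 kcal/mol: no fewer than eight of ten counted steps lay within the allowance. With nothing added this step's barriers at B3LYP-D3(BJ)/def2-SVP and at B3LYP-D3(BJ)/def2-TZVP lie 0.4 kcal/mol apart; the sum with the median is 0.5 kcal/mol, 0.1 kcal/mol the distance left: within the allowance. This step is one of the 54 steps counted.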